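What could the forecaster see, and what not? The forecaster saw the structures and the bonds that change, and it saw no number of the calculation. The step as drawn is `C1CC1[N+:5](=[CH2:9])[O-:6].Brc1ccc([C:8]#[CH:3])cc1>>Brc1ccc([C:8]2=[CH:3][O:6][N:5](C3CC3)[CH2:9]2)cc1`. As drawn, from left to right, this step is a 1,3-dipolar cycloaddition of a nitrone to an alkyne. Partner A is `[CH2:9]=[N+:5]([O-:6])C1CC1`, which bears N5, O6 and C9, and partner B is `[CH:3]#[C:8]c1ccc(Br)cc1`, which bears C3 and C8.

Start with the drawing. C9 carries a double bond to N5, and N5 carries O6 and the cyclopropyl group. N5 bears the formal positive charge and O6 the negative one. C8 bears the ring with the bromine and has a triple bond to the terminal carbon C3. Two bonds form, C9-C8 and O6-C3, and C9-N5 drops to a single bond and C8-C3 to a double bond, so a five-membered ring closes.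

What can be argued from this alone? The forecaster reasoned that the nitrone would be neither strongly activated nor encumbered. The forecaster judged the cyclopropyl group on N5 a spectator. The forecaster thought alkynes less reactive than alkenes toward nitrones because the linear geometry must bend. From that the forecaster inferred a figure for the barrier above the complex of the two partners. For the two forming bonds the forecaster guessed a length each. The forecaster reasoned that both would still be long relative to their final values, and it concluded that the transition state would be early.

Now the tests, one at a time. What does the path look like? The path runs in one stage, through a saddle point with a single imaginary frequency of 421i cm-1. At the transition state the reacting atoms form a ring of five atoms.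

How long is the carbon-carbon contact there? The optimised structure has C9-C8 measuring 2.21 Å at the transition state. The forecast of 2.22 Å for C9-C8 turned out 0.01 Å too long, which counts as a hit. And the contact to oxygen? The same structure has O6-C3 measuring 2.03 Å. The forecast of 2.32 Å for O6-C3 turned out 0.29 Å too long. For scale, the finished ring has C9-C8 measuring 1.51 Å at the product end of the path and O6-C3 measuring 1.35 Å.

Lengths alone leave open how much bonding has taken place, and for that a measure of bonding is needed. Bond orders are Wiberg bond orders in the IAO basis and charges are IAO charges, at B3LYP-D3(BJ)/def2-SVP. At the saddle point the calculation has C9-C8 with a bond order of 0.33 at the transition state and O6-C3 with a bond order of 0.36. What of the bonds present from the start? The same point has C9-N5 with a bond order of 1.40, C8-C3 with a bond order of 2.42 and N5-O6 with a bond order of 1.21. The two forming bonds have made 32% of their change in bond order on average. The blind forecast that the transition state would be early holds: the saddle point is early. At the transition state, C9-C8 and O6-C3 are about equally far along. And the motion across the saddle point? Of the stretching of the two forming bonds in the imaginary mode, C9-C8 makes up 61%.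

Has charge moved between the partners by then? Partner A has given up 0.07 e of charge at the transition state, and partner B has taken up 0.07 e of charge at the transition state. And the frontier orbitals of the separate partners? The gap from the HOMO of partner A to the LUMO of partner B at B3LYP-D3(BJ)/def2-SVP, 4.8 eV, is smaller than the gap from the HOMO of partner B to the LUMO of partner A at B3LYP-D3(BJ)/def2-SVP, 5.8 eV.

That leaves the energy, and its terms have to be fixed before any figure means anything. Energies are given in enthalpy at ωB97M-V/def2-TZVP//B3LYP-D3(BJ)/def2-SVP in the gas phase and a barrier is counted from the complex of the two partners, unless something else is named. What does it cost to distort each partner into its shape at the saddle point? The electronic distortion energy of partner A at B3LYP-D3(BJ)/def2-SVP in the gas phase, 12.4 kcal/mol, and that of partner B, 11.8 kcal/mol, are about the same. Against that cost the calculation sets an electronic interaction energy of -14.0 kcal/mol between the two distorted partners at the transition state at B3LYP-D3(BJ)/def2-SVP in the gas phase. Over the full path there is a reaction energy of -40.3 kcal/mol in enthalpy between the minima at the two ends of the path at ωB97M-V/def2-TZVP//B3LYP-D3(BJ)/def2-SVP in the gas phase. How high, then, is the climb? The calculation has a barrier of 10.1 kcal/mol in electronic energy above the separated molecules at B3LYP-D3(BJ)/def2-SVP in the gas phase. Beside it stands a barrier of 19.1 kcal/mol in enthalpy above the complex of the two partners at ωB97M-V/def2-TZVP//B3LYP-D3(BJ)/def2-SVP in the gas phase. The blind forecast of 14.5 kcal/mol for the barrier in enthalpy above the complex of the two partners at ωB97M-V/def2-TZVP//B3LYP-D3(BJ)/def2-SVP in the gas phase turned out 4.6 kcal/mol too low.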